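Bonds to make and bonds to take down in order, all by atom label, read off this drawing: `O=c1o[cH:3][cH:2][cH:9][cH:1]1.COC(=O)[C:7](NC(C)=O)=[CH2:6]>>COC(=O)[C@@:7]1(NC(C)=O)[C@@H:1]2C(=O)O[C@@H:3]([CH:2]=[CH:9]2)[CH2:6]1`. As drawn, from left to right, this step is a Diels-Alder reaction of a 2-pyrone with an alkene.

Note to self, start with the ring: the pyrone is `O=c1[cH:1][cH:9][cH:2][cH:3]o1`. Going round from the carbonyl carbon: ring oxygen, C3, C2, C9, C1, and C1 is bonded to the carbonyl carbon. As drawn, C1-C9 and C2-C3 are the two carbon-carbon double bonds of the ring, with the single bond C9-C2 between them. C1, C9, C2 and C3 carry one hydrogen each. The two reacting ends are different: C3 sits on the ring oxygen, C1 on the carbonyl carbon.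

The alkene is `[CH2:6]=[C:7](NC(C)=O)C(=O)OC`, with C7-C6 as its double bond. C6 is a methylene end with two hydrogens. C7 carries no hydrogen; it bears the methyl ester group and the acetylamino group, the latter attached through nitrogen.

Pairing: C1 meets C7, C3 meets C6. Two bonds form, C1-C7 and C3-C6. C1-C9 drops to a single bond, C2-C3 drops to a single bond, C7-C6 drops to a single bond, and C9-C2 rises to a double bond.

Product: `COC(=O)[C@:7]1(NC(C)=O)[CH2:6][C@@H:3]2[CH:2]=[CH:9][C@H:1]1C(=O)O2`. New in it is a six-membered carbon ring, C1, C9, C2, C3, C6, C7, whose one double bond is C9-C2. The lactone link, carbonyl carbon plus ring oxygen, now bridges C1 and C3, so the product is bicyclic, with three two-atom bridges between those two bridgeheads. C1 now bears hydrogen, the carbonyl carbon, C9 and C7; C3 bears hydrogen, the ring oxygen, C2 and C6. C7 holds the ester and acetylamino groups plus C1 and C6, and C6 is a methylene between C7 and C3.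

Electronic energies in the gas phase, barriers from the separated molecules; both levels on geometries from B3LYP-D3(BJ)/def2-SVP. Between M06-2X/def2-TZVP and ωB97M-V/def2-TZVP this step's barrier moves by +0.6 kcal/mol: from 16.5 kcal/mol to 17.1 kcal/mol. The class's own record, 42 steps computed alike: a median move of 0.0 kcal/mol, eight of ten from -0.4 kcal/mol to +0.6 kcal/mol: this step lies at the upper edge of that span. Between M06-2X/def2-TZVP and ωB97M-V/def2-TZVP the class's median move is small, 0.0 kcal/mol: on a next step of this class computed alike it is the allowance that counts: 0.6 kcal/mol around the barrier at M06-2X/def2-TZVP with the median added, as in eight of ten or more of these steps. This step's own sum, 16.5 kcal/mol, misses its barrier at ωB97M-V/def2-TZVP by 0.6 kcal/mol: within the allowance; with nothing added the two barriers lie 0.6 kcal/mol apart; this step is one of the 42 steps counted.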